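Student: How does this reaction go, from one side of the arrow to the other: `CC[C:6]#[N+:1][N-:4]C.CC(C)[C:8]#[CH:9]>>CC[c:6]1[n:1][n:4](C)[cH:9][c:8]1C(C)C`?

Tutor: Start with the bonds that have to be made. There are two, C6-C8 and N4-C9, and the drawing marks none as breaking outright. Now see what they join. In `CC[C:6]#[N+:1][N-:4]C`, C6 carries the ethyl group and is triple-bonded to N1, which holds a formal plus charge. N1 is bonded to N4, which holds a formal minus charge and the methyl group. In `[CH:9]#[C:8]C(C)C`, C8 carries the isopropyl group and is triple-bonded to C9, the end carbon with its hydrogen.

So the chain C6, N1, N4 takes the pair C8, C9 across its two ends, and a ring closes. Three ring atoms come from the one molecule and two from the other. The product `CC[c:6]1[n:1][n:4](C)[cH:9][c:8]1C(C)C` has a five-membered ring. Read round it and you meet C6, N1, N4, C9 and C8 in turn. Notice the orientation: the carbon with the isopropyl group joins C6, and the end carbon joins N4. C6-N1 and C8-C9, triple bonds on the left of the arrow, stand as ring bonds on the right. The ethyl, methyl and isopropyl groups stay on the atoms that brought them.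

The step drawn here, read from left to right, is a 1,3-dipolar cycloaddition of a nitrile imine to an alkyne.

The drawing tells us where the atoms go and nothing about the energy along the way, so let us walk the path from the reactant end towards the product end. Two conventions come along with us. What follows is electronic energy at B3LYP-D3(BJ)/def2-SVP in the gas phase, with each barrier counted from the complex of the two partners, wherever nothing else is named. Also, by bond order is meant the Wiberg bond order in the IAO basis, by charge the IAO charge.

Where does the transition state lie? The transition state is reached at 21% of the stretch of the path in which the bonds change. Now look at the atoms C6, C8, N4 and C9 at that spot: once 21% of the stretch of the path in which the bonds change lies behind, the electronic energy at B3LYP-D3(BJ)/def2-SVP in the gas phase has come to 11.8 kcal/mol above the complex of the two partners; C6-C8 measures 2.37 Å (bond order 0.21), N4-C9 measures 2.41 Å (0.20).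

How high is that barrier? The path has a barrier that comes to 11.8 kcal/mol in electronic energy above the complex of the two partners at B3LYP-D3(BJ)/def2-SVP in the gas phase. Beside it stands a barrier that comes to 13.0 kcal/mol in electronic energy above the complex of the two partners at ωB97M-V/def2-TZVP//B3LYP-D3(BJ)/def2-SVP in the gas phase.

How far have the two forming bonds come at the saddle point? The two forming bonds have made 15% of their change in bond order at the transition state, on average: by that measure (under 40% early, over 60% late) it is early; where it lies on the way, in per cent of the stretch, is another measure. The path has a single stage.

Now turn again to C6-C8 and N4-C9: once 74% of the stretch of the path in which the bonds change lies behind, the electronic energy at B3LYP-D3(BJ)/def2-SVP in the gas phase has come to 45.4 kcal/mol below the complex of the two partners; C6-C8 measures 1.63 Å (bond order 1.02), N4-C9 measures 1.78 Å (0.92). At 74% of that stretch the path is not yet at its end: the energy there lies 57.3 kcal/mol above the minimum at the product end of the path. The calculation finds a -102.7 kcal/mol reaction energy in electronic energy between the minima at the two ends of the path at B3LYP-D3(BJ)/def2-SVP in the gas phase.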